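`N#C[C:3]1(C#N)[CH2:7][N:1]1c1ccc(-c2ccccc2F)cc1`

Two cyano groups sit on C3, C7 is a methylene carbon, and N1 carries a biaryl substituent in the reaction as drawn: `N#C[C:3]1(C#N)[CH2:7][N:1]1c1ccc(-c2ccccc2F)cc1>>N#C[C-:3](C#N)[N+:1](c1ccc(-c2ccccc2F)cc1)=[CH2:7]`. As drawn, from left to right, this step is a ring opening of an aziridine to an azomethine ylide. The reactant is a single neutral molecule built around a three-membered ring of N1, C3 and C7. C3 bears no hydrogen: its four bonds go to the two cyano carbons, to N1 and to C7. C7 bears two hydrogens and is bonded to C3 and N1. N1 has three single bonds, two of them in the ring and one to the aryl substituent. That substituent is a phenyl ring joined to N1 and, at its para position, to a second phenyl ring. The second ring carries a fluorine on the carbon next to the link between the two rings. In this step one bond breaks, C3-C7, and no new sigma bond forms. N1-C7 rises to a double bond. The remaining ring bond, from the nitrogen to the carbon with the cyano groups, is drawn single on both sides, and the cyano groups, both phenyl rings and the fluorine are drawn unchanged. What is new in the product is an open three-atom unit in place of the ring: N1 bears a formal positive charge and the aryl substituent, C3 bears a formal negative charge and the two cyano groups, and C7 is a methylene end doubly bonded to N1. The product as a whole is neutral and has the same atoms as the reactant. The geometries come from B3LYP-D3(BJ)/def2-SVP; the barriers, electronic energies in the gas phase, count from the reactant at its lowest located minimum. Between B3LYP-D3(BJ)/def2-SVP and ωB97M-V/def2-TZVP this step's barrier moves by +8.1 kcal/mol: from 24.3 kcal/mol to 32.4 kcal/mol. For that change the class's median is +8.1 kcal/mol over 57 steps computed alike; eight of ten lie between +7.3 kcal/mol and +8.3 kcal/mol; this step lies inside that span. In eight of ten or more of these steps the class's median, added to the barrier at B3LYP-D3(BJ)/def2-SVP, gave the barrier at ωB97M-V/def2-TZVP to within 0.8 kcal/mol: on a next step of the class computed alike allow for that much. Held against this step: the sum, 32.4 kcal/mol, lies 0.0 kcal/mol from the barrier at ωB97M-V/def2-TZVP, 32.4 kcal/mol: inside the allowance.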